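Let us start with what stands on the board. The diene `[CH:4]1=[CH:5]C2([CH:3]=[CH:1]1)CC2` is a five-membered ring whose saturated carbon is shared with a cyclopropane, and that spiro carbon is bonded to both C3 and C5. The aldehyde `C=C[CH:8]=[O:6]` carries a vinyl group on C8, next to O6. In the step, C5-C8 forms and C3-O6 forms. C4-C1 rises to a double bond, while C4-C5, C1-C3 and C8-O6 drop to single bonds. The reacting atoms make a ring of six at the saddle point, and the arrangement is exo.

How high is the climb? The forecaster reasoned that a carbonyl group is a poor partner for this diene, that its pi bond is strong and polarized, and that the conjugation with the vinyl group would be given up on the way. It therefore expected a barrier above that of an all-carbon addition. For the reaction energy, the forecaster argued that the new sigma bonds should pay for the lost pi bonds. It expected a smaller release than in the all-carbon case.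

Before we write any energy, our convention: unless something else is named, an energy here is an electronic energy at ωB97M-V/def2-TZVP on geometries from B3LYP-D3(BJ)/def2-SVP in the gas phase, and a barrier is counted from the separated molecules. For the saddle point we get a 25.2 kcal/mol barrier in electronic energy above the separated molecules at ωB97M-V/def2-TZVP//B3LYP-D3(BJ)/def2-SVP in the gas phase. The blind forecast of 23.0 kcal/mol for the barrier in electronic energy above the separated molecules at ωB97M-V/def2-TZVP//B3LYP-D3(BJ)/def2-SVP in the gas phase lies 2.2 kcal/mol under the calculated value. The two sides of the equation are linked by a reaction energy of -4.6 kcal/mol in electronic energy between the separate, relaxed molecules of the two sides at ωB97M-V/def2-TZVP//B3LYP-D3(BJ)/def2-SVP in the gas phase. On that quantity, the blind forecast of -12.0 kcal/mol for the reaction energy in electronic energy between the separate, relaxed molecules of the two sides at ωB97M-V/def2-TZVP//B3LYP-D3(BJ)/def2-SVP in the gas phase lies 7.4 kcal/mol under the calculated value.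

Now we walk through the kinds of energy. As for the vibrational ground level, going from electronic energy to electronic energy with zero-point energy at B3LYP-D3(BJ)/def2-SVP in the gas phase raises the barrier, counted from the separated molecules, by 1.6 kcal/mol. The enthalpy of activation is the difference in heat content between the saddle point and the starting point, thermal terms included. Here, going from electronic energy to enthalpy at B3LYP-D3(BJ)/def2-SVP in the gas phase moves the barrier, counted from the separated molecules, by 0.8 kcal/mol, which counts as about the same. The free energy comes next, and we write a 39.4 kcal/mol barrier in free energy (harmonic, 1 atm) above the separated molecules at ωB97M-V/def2-TZVP//B3LYP-D3(BJ)/def2-SVP in the gas phase. Treating the low modes after Grimme, we have a 39.7 kcal/mol barrier in free energy (low modes after Grimme, 1 atm) above the separated molecules at ωB97M-V/def2-TZVP//B3LYP-D3(BJ)/def2-SVP in the gas phase. Changing the standard state leaves us with a 37.5 kcal/mol barrier in free energy (harmonic, 1 M) above the separated molecules at ωB97M-V/def2-TZVP//B3LYP-D3(BJ)/def2-SVP in the gas phase.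

Last, the zero of the count. Starting from the complex that the two molecules form, we find a 30.6 kcal/mol barrier in electronic energy above the complex of the two partners at ωB97M-V/def2-TZVP//B3LYP-D3(BJ)/def2-SVP in the gas phase.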